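Question: for the rearrangement `CC(=O)O[C:1]([CH2:3][O:6][CH:7]=[CH2:4])=[CH2:8]>>CC(=O)O[C:1](=[CH2:3])[CH2:8][CH2:4][CH:7]=[O:6]`, what does the barrier amount to once the kind of energy and the starting point of the count are named?

Answer. Read the drawn reactant `[CH2:4]=[CH:7][O:6][CH2:3][C:1](=[CH2:8])OC(C)=O`. C1 carries the acetoxy group, the terminal methylene C8 and the methylene C3. C3 is bonded to the ether oxygen O6, and O6 belongs to a vinyl group made of C7 and C4. The atoms C8, C1, C3, O6, C7 and C4 make a chain of six. In the product `[CH2:3]=[C:1]([CH2:8][CH2:4][CH:7]=[O:6])OC(C)=O` the C4-C8 bond forms and the O6-C3 bond breaks. C7-O6 rises to a double bond, giving an aldehyde, and C3-C1 rises to a double bond, while C4-C7 drops to a single bond and C1-C8 drops to a single bond. The acetoxy group stays on C1 throughout. At the transition state the reacting atoms form a ring of six atoms, in the boat shape.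

How high does this saddle point lie, and how does the answer depend on what is counted? A convention comes before any value: what follows is electronic energy at ωB97M-V/def2-TZVP on geometries from B3LYP-D3(BJ)/def2-SVP in the gas phase wherever nothing else is named, with each barrier counted from the reactant at its lowest located minimum. On that footing the calculation finds a barrier in electronic energy above the reactant at its lowest located minimum at ωB97M-V/def2-TZVP//B3LYP-D3(BJ)/def2-SVP in the gas phase that comes to 37.9 kcal/mol. A second starting point is the minimum at the reactant end of the path, and counting from it leaves a barrier in electronic energy above the minimum at the reactant end of the path at ωB97M-V/def2-TZVP//B3LYP-D3(BJ)/def2-SVP in the gas phase that comes to 35.9 kcal/mol.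

Now keep the zero and change the kind of energy. With the vibrational ground state included, going from electronic energy to electronic energy with zero-point energy at B3LYP-D3(BJ)/def2-SVP in the gas phase lowers the barrier, counted from the reactant at its lowest located minimum, by 1.7 kcal/mol. One kind further, going from electronic energy to enthalpy at B3LYP-D3(BJ)/def2-SVP in the gas phase lowers the barrier, counted from the reactant at its lowest located minimum, by 2.0 kcal/mol. The free energy of activation is the difference in free energy between the transition state and the chosen reference, thermal and entropic terms included. With the low modes treated after Grimme, the saddle point has a barrier in free energy (low modes after Grimme, 1 atm) above the reactant at its lowest located minimum at ωB97M-V/def2-TZVP//B3LYP-D3(BJ)/def2-SVP in the gas phase that comes to 36.5 kcal/mol. The harmonic treatment, for which going from electronic energy to free energy (harmonic, 1 atm) at B3LYP-D3(BJ)/def2-SVP in the gas phase lowers the barrier, counted from the reactant at its lowest located minimum, by 1.5 kcal/mol, yields a barrier in free energy (harmonic, 1 atm) above the reactant at its lowest located minimum at ωB97M-V/def2-TZVP//B3LYP-D3(BJ)/def2-SVP in the gas phase that comes to 36.3 kcal/mol.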